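`[CH:3]#[N+:4][O-:1].C[C:2](c1ncco1)=[S:5]`

One group changes, and only one. The hydrogen on C3 gives way to a chlorine, and the partner that carries the carbon-sulfur double bond stays as it is. I write out the hydrogen member as drawn: `[CH:3]#[N+:4][O-:1].C[C:2](c1ncco1)=[S:5]>>C[C@@:2]1(c2ncco2)[O:1][N:4]=[CH:3][S:5]1`. Now I read it. C3 bonds to S5 and O1 bonds to C2, so a ring of five atoms closes: C2, O1, N4, C3, S5. S5-C2 drops to a single bond, and C3-N4 drops from a triple to a double bond. C2 keeps its methyl group and its other ring throughout. The varied group sits directly on C3, an atom that gains a bond in this step. That placing is settled, and it gives me my questions. What does the chlorine do to the barrier? What does it do to each new bond at the transition state?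

I start with the energies. The level is ωB97M-V/def2-TZVP//B3LYP-D3(BJ)/def2-SVP in the gas phase and the energies are given in electronic energy, unless something else is named; a barrier is counted from the separated molecules. Now the barrier itself. Going from the hydrogen member to the chloro member lowers the barrier in electronic energy above the separated molecules at ωB97M-V/def2-TZVP//B3LYP-D3(BJ)/def2-SVP in the gas phase by 4.1 kcal/mol, from 5.9 kcal/mol to 1.8 kcal/mol. What about the method used for the geometries? The barrier in electronic energy above the separated molecules at B3LYP-D3(BJ)/def2-SVP in the gas phase for the hydrogen member, 1.5 kcal/mol, is higher than that for the chloro member, -2.9 kcal/mol.

Next I look inside each transition state. I begin with C3-S5, the new bond at the atom that carries the group. How long is it in each member? C3-S5 at the transition state of the chloro member, 2.47 Å, is longer than that bond at the transition state of the hydrogen member, 2.37 Å. Then O1-C2, the other new bond. How long is that one? O1-C2 at the transition state of the hydrogen member, 2.50 Å, is shorter than that bond at the transition state of the chloro member, 2.57 Å.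

Distances alone leave me short of a measure of progress, so I take bond orders. Bond orders are Wiberg bond orders in the IAO basis, at B3LYP-D3(BJ)/def2-SVP. How far have the new bonds come? The two forming bonds have made 23% of their change in bond order on average at the transition state of the hydrogen member, and the two forming bonds have made 18% of their change in bond order on average at the transition state of the chloro member. I can place both saddle points now: the transition state is early in both members. How evenly do the two new bonds change? The synchronicity at the transition state of the hydrogen member, 0.73, and that at the transition state of the chloro member, 0.74, are about the same. Where does the step end? The reaction energy in electronic energy between the separate, relaxed molecules of the two sides at ωB97M-V/def2-TZVP//B3LYP-D3(BJ)/def2-SVP in the gas phase for the hydrogen member, -43.5 kcal/mol, is higher than that for the chloro member, -52.8 kcal/mol.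

One question remains for me. Does the C3-S5 distance at the transition state go along with the barrier in this pair?

In this pair the lower barrier in electronic energy above the separated molecules at ωB97M-V/def2-TZVP//B3LYP-D3(BJ)/def2-SVP in the gas phase goes with the longer C3-S5 distance at the transition state.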